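Given `CC[CH2:1][NH:5][CH2:6]C>>CC[CH-:1]/[NH+:5]=[CH:6]\C.[H][H]`, where H1-H6 has to be made and C1-H1 and C6-H6 have to be broken, what separates the barrier of this step in two kinds of calculation, where does the step stand in its class, and what is to be allowed for on a next step of that class? The steps classed with this one are steps that start from one molecule, taken from two public data sets and computed anew; they share one pattern of bonds with it: a hydrogen-hydrogen bond forms, two carbon-hydrogen bonds break and a carbon-nitrogen single bond becomes a double bond. Of a structure only the changing bonds, and which of them have an atom in common, decide on membership; 7 non-hydrogen atoms is the largest member's size.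

The reactant is an open-chain secondary amine with one nitrogen, N5, which carries one hydrogen and two carbon chains. On one side of N5 stands C1, a methylene carbon that holds H1, a second hydrogen and an ethyl group, so the chain through C1 is a propyl group. On the other side stands C6, a methylene carbon that holds H6, a second hydrogen and a methyl group, so the chain through C6 is an ethyl group. The two hydrogens that leave sit on the carbons next to N5, one on each side. At the saddle point the reacting atoms C1, N5, C6, H6 and H1 form a ring of five atoms. The products are molecular hydrogen, made of H6 and H1, and one organic molecule in which C6-N5 rises to a double bond. C6 now bears one hydrogen, N5 a formal positive charge, and C1, also with one hydrogen, a formal negative charge.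

Electronic energies in the gas phase, barriers from the minimum at the reactant end of the path; both levels on geometries from B3LYP-D3(BJ)/def2-SVP. The barrier of this step: 70.3 kcal/mol at B3LYP/def2-SVP; 68.1 kcal/mol at B3LYP-D3(BJ)/def2-SVP; the move, -2.2 kcal/mol. That move has a median of -1.6 kcal/mol in its class (49 steps computed alike) and runs from -2.1 kcal/mol to -1.2 kcal/mol in eight of ten: this step lies under the lower end of that span. Take the barrier at B3LYP/def2-SVP of a next step computed alike and add the median of its class; the barrier at B3LYP-D3(BJ)/def2-SVP should lie within 0.5 kcal/mol of that: in the class itself that held for eight of ten or more of the steps. This step's own barriers, 70.3 kcal/mol at B3LYP/def2-SVP and 68.1 kcal/mol at B3LYP-D3(BJ)/def2-SVP, differ by 2.2 kcal/mol; with the median added the sum reads 68.7 kcal/mol and misses by 0.6 kcal/mol: outside the allowance. This step belongs to the 49 steps counted.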